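Begin with the frontier orbitals of the two molecules on your page, and take their names along: partner A is `O=C([C:7]#[N+:9][S-:5])C(F)(F)F`, which bears S5, C7 and N9, and partner B is `CC(C)N(C)[C:6]#[N:1]`, which bears N1 and C6. Partner A has the HOMO of partner A at -7.2 eV at B3LYP-D3(BJ)/def2-SVP and the LUMO of partner A at -3.6 eV at B3LYP-D3(BJ)/def2-SVP. Partner B has the HOMO of partner B at -6.5 eV at B3LYP-D3(BJ)/def2-SVP and the LUMO of partner B at 0.9 eV at B3LYP-D3(BJ)/def2-SVP. Which filled orbital lies nearer to which empty one? The gap from the HOMO of partner B to the LUMO of partner A at B3LYP-D3(BJ)/def2-SVP, 2.9 eV, is smaller than the gap from the HOMO of partner A to the LUMO of partner B at B3LYP-D3(BJ)/def2-SVP, 8.1 eV.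

Now look at the whole reaction as drawn: `O=C(C(F)(F)F)[C:7]#[N+:9][S-:5].CC(C)N(C)[C:6]#[N:1]>>CC(C)N(C)[c:6]1[s:5][n:9][c:7](C(=O)C(F)(F)F)[n:1]1`. As drawn, from left to right, this step is a 1,3-dipolar cycloaddition of a nitrile sulfide to a nitrile.

What has to happen? Two bonds form, C7-N1 and S5-C6. The product carries a five-membered ring. C7-N9 and N1-C6 are both drawn as triple bonds in the partners. What sits next to the reacting atoms? C7 carries a carbonyl group with a trifluoromethyl group on it, and C6 carries a nitrogen with a methyl and an isopropyl group. So the open questions are these: do the two new bonds grow evenly, and if they do not, which one moves ahead? And which way does charge flow?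

Take the top of the path. The optimised structure has C7-N1 at 1.92 Å and S5-C6 at 3.19 Å at the transition state. To follow the bonds you need one convention: bond orders are Wiberg bond orders in the IAO basis and charges are IAO charges, at B3LYP-D3(BJ)/def2-SVP. How far has each new bond come? C7-N1 has made 30% of its change in bond order at the transition state, and S5-C6 has made 8% of its change in bond order. Along the path C7-N1 changes before S5-C6. And the two drawn triple bonds? The calculation finds a bond order of 2.06 for C7-N9 at the transition state and a bond order of 2.49 for N1-C6. Where does this point lie on the path? Along the path the bonds change in one stage, and this is an early transition state.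

Which way has the charge gone? Partner B has given up 0.21 e of charge at the transition state, and partner A has taken up 0.21 e of charge at the transition state.

Now for the energies, and here is how they are counted: barriers are counted from the complex of the two partners; unless something else is named they are given in free energy (low modes after Grimme, 1 atm), in the gas phase, at ωB97M-V/def2-TZVP//B3LYP-D3(BJ)/def2-SVP. What does it cost to bring each partner into its shape at the top? The electronic distortion energy of partner A at B3LYP-D3(BJ)/def2-SVP in the gas phase, 14.3 kcal/mol, is larger than that of partner B, 1.4 kcal/mol. Against that cost stands an electronic interaction energy of -16.7 kcal/mol between the two distorted partners at the transition state at B3LYP-D3(BJ)/def2-SVP in the gas phase.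

How high is the climb? The calculation arrives at a barrier in free energy (low modes after Grimme, 1 atm) above the complex of the two partners at ωB97M-V/def2-TZVP//B3LYP-D3(BJ)/def2-SVP in the gas phase that comes to 13.9 kcal/mol. And where does the step end? The path closes with a reaction energy in free energy (low modes after Grimme, 1 atm) between the minima at the two ends of the path at ωB97M-V/def2-TZVP//B3LYP-D3(BJ)/def2-SVP in the gas phase that comes to -55.0 kcal/mol.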